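Look at the reaction as drawn, and read the groups off it: `C[N-:3][N+:4]#[C:9]C(F)(F)F.CC[C:8](C)=[CH2:5]>>CC[C@:8]1(C)[N:3](C)[N:4]=[C:9](C(F)(F)F)[CH2:5]1`. What stands on the reacting atoms? Take the chain of three atoms in the left-hand molecule, N3, N4 and C9. N3 carries a methyl group and a formal negative charge. N4 carries a formal positive charge and no group of its own: its neighbours are N3 and C9 and nothing else. C9 carries the trifluoromethyl group, whose three fluorine atoms stand on the carbon next to C9. Now the alkene. Its double bond is C5-C8. C5 is a methylene end, with two hydrogens and no other group. C8 is the substituted end: it carries a methyl group and an ethyl group.

The step drawn here, read from left to right, is a 1,3-dipolar cycloaddition of a nitrile imine to an alkene.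

Which bonds change? Two bonds form: C9-C5 and N3-C8. The carbon with the trifluoromethyl group joins the methylene end, and the nitrogen with the methyl group joins the carbon with the methyl and ethyl groups. Does anything break outright? As drawn, no bond breaks. C5-C8 drops to a single bond. C9-N4, drawn triple on the left, is drawn double on the right. The formal charges on N3 and N4 are gone in the product.

What do you get on the right? Walk round the new ring: C8, N3, N4, C9, C5 and back to C8. That is a ring of five atoms, and its one double bond joins N4 and C9. And the groups? N3 keeps its methyl group, C9 keeps the trifluoromethyl group, and C5 keeps its two hydrogens as a ring methylene. C8 now has four different neighbours, the methyl group, the ethyl group, N3 and C5, which makes it a stereocentre, drawn here with one configuration. Now go back to the saddle point between the two ends of the path. There the reacting atoms form a ring of five atoms, closed by C9-C5 and N3-C8 as the two bonds in the making.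

Energies are electronic, at B3LYP-D3(BJ)/def2-SVP in the gas phase, counted from the complex of the two partners; how far a bond has come means the share made of its change in Wiberg bond order between the path's two ends. 8.2 kcal/mol is the barrier, -63.4 kcal/mol the reaction energy. The saddle point in numbers: C9-C5 2.27 Å (bond order 0.25) and N3-C8 2.65 Å (bond order 0.13). There the two forming bonds have come 19% of their way on the mean; in its class, 273 steps computed alike, the median is 23% and eight of ten lie between 19% and 26%: this step lies at the lower edge of that span, within a point of its end. Cut in two at their median reaction energy, -56.0 kcal/mol, these steps part so: the more downhill half has its saddle points at a median of 22%, the other half at 25%: in this class the bonds have come less far at the saddle points of the more downhill steps; this step is of the more downhill half. Three classes computed alike, in the order of their median reaction energies, each with that median and with the median of how far the bonds have come at its saddle points: this step's class, 273 steps: -56.0 kcal/mol, 23%; a 1,3-dipolar cycloaddition of an azide to an alkene, 434 steps: -21.0 kcal/mol, 35%; an electrocyclic ring opening of a cyclobutene, 210 steps: -9.5 kcal/mol, 45%. Within 4 points of the median of this step's class: there lie eight of ten or more of its steps, and so much a next step of the class has to allow for; less far the more downhill that next step is.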